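`CC[C:10]1=[C:8](C(=O)OC)[C:1](=[O:4])[C:3](=[O:2])[N:7]1C`

Let us begin with what is on the board. The ring has five atoms: N7, C3, C1, C8 and C10. N7 carries a methyl group, and C10, its neighbour on the other side, carries an ethyl group. C8 bears a methyl ester group and is joined to C10 by a double bond. That leaves C1 and C3, two carbonyl carbons side by side: O4 is on C1, O2 is on C3, and C3 is bonded to N7 as well as to C1.

We write the step out in full: `CC[C:10]1=[C:8](C(=O)OC)[C:1](=[O:4])[C:3](=[O:2])[N:7]1C>>CC/[C:10]([C:8](C(=O)OC)=[C:1]=[O:4])=[N:7]\C.[C-:3]#[O+:2]`.

As drawn, from left to right, this step is a loss of carbon monoxide from a pyrrole-2,3-dione to an imidoylketene.

Now we read the changes off the two sides. C3 leaves with O2 and takes neither N7 nor C1 with it, so N7-C3 breaks and C3-C1 breaks. Those are the two bonds that break, and both end on C3. What stays behind is an open chain of N7, C10, C8 and C1. In it N7-C10 rises to a double bond, C8-C10 drops to a single bond and C1-C8 rises to a double bond; in the departing carbon monoxide, C3-O2 rises to a triple bond. The ester group stays on C8, the ethyl group stays on C10 and the methyl group stays on N7.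

What would somebody expect from the drawing alone? The forecaster judged that C3-C1 would be the weak bond between two carbonyl carbons. The forecaster expected N7-C3 to be held firm by its amide character. C3-C1 should then stretch and break first, with C3 still tethered to N7. The forecaster pictured C1 straightening toward the ketene with help from the ester group on C8. N7-C3 should let go only afterward. The forecaster concluded that the path would run in two stages. It reasoned that the transition state would be late, with carbon monoxide almost detached. The forecaster argued that the firm amide-like bond and the energy of the products should decide the height of the barrier.

So much for the drawing. Now we turn to the calculation and walk along the path from the reactant end. Barriers are counted from the minimum at the reactant end of the path; unless something else is named they are given in electronic energy, in the gas phase, at B3LYP-D3(BJ)/def2-SVP. By bond order is meant the Wiberg bond order in the IAO basis, by charge the IAO charge.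

We keep our eyes on the two ring bonds that end on C3, on their lengths and their bond orders. 2% into the stretch of the path in which the bonds change, the electronic energy at B3LYP-D3(BJ)/def2-SVP in the gas phase stands at 9.9 kcal/mol above the minimum at the reactant end of the path; N7-C3 is 1.42 Å long (bond order 1.05), C3-C1 is 1.72 Å long (0.78).

Now we go to the top of the climb. Where does it stand along the path? The transition state lies at 56% of the stretch of the path in which the bonds change. What do the two bonds look like up there, and what is the energy? 56% into the stretch of the path in which the bonds change, the electronic energy at B3LYP-D3(BJ)/def2-SVP in the gas phase stands at 48.3 kcal/mol above the minimum at the reactant end of the path; N7-C3 is 2.08 Å long (bond order 0.33), C3-C1 is 2.32 Å long (0.21). The point at 56% of that stretch is not the path's end: its energy stands 10.6 kcal/mol above the minimum at the product end of the path. The step as a whole carries a 37.7 kcal/mol reaction energy in electronic energy between the minima at the two ends of the path at B3LYP-D3(BJ)/def2-SVP in the gas phase.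

How high is the barrier, then? The calculation gives a barrier of 48.3 kcal/mol in electronic energy above the minimum at the reactant end of the path at B3LYP-D3(BJ)/def2-SVP in the gas phase. Beside it stands a barrier of 45.8 kcal/mol in electronic energy above the minimum at the reactant end of the path at ωB97M-V/def2-TZVP//B3LYP-D3(BJ)/def2-SVP in the gas phase. For the height, the blind forecast of 37.0 kcal/mol for the barrier in electronic energy above the minimum at the reactant end of the path at B3LYP-D3(BJ)/def2-SVP in the gas phase came out 11.3 kcal/mol too low. As for the position of the saddle point, the blind forecast that the transition state would be late holds: judged by how far the bond changes have come, the transition state is late.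

The next question on the board concerns the two breaking bonds. Do they change together or one after the other? N7-C3 is half changed at 39% of the stretch of the path in which the bonds change, and C3-C1 is half changed at 39% of that stretch. Turning to the sequence, the blind forecast that C3-C1 would change before N7-C3 along the path stays open: the calculation does not settle it.

And the profile of the climb? The forecast that the path would run in two stages does not hold: the path has a single stage. This step's reaction energy is better taken from ωB97M-V/def2-TZVP, which on the same geometries gives +29.1 kcal/mol.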